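On seeing `[CH2:6]=[N:9]CC(C)(O)[NH:3][CH3:1]` beside `[CH2:1]=[N:3]C(C)(O)C[NH:9][CH3:6]`, the forecaster thought of two hydrogens moving within one molecule. The drawn structures give the bookkeeping. H1 sits on the methyl carbon C1 and H3 on the amine nitrogen N3. At the other end of the chain stands the imine of N9 and C6. C1-H1 breaks and C6-H1 forms. N3-H3 breaks and N9-H3 forms. In the drawing C1-N3 rises to a double bond, and C6-N9 drops to a single bond. The reacting atoms C1, H1, C6, N9, H3 and N3 form a ring of six atoms at the transition state.

What look should the transition state have? The forecaster reasoned that both sides of the equation carry the same two groups, an imine and a secondary amine. It reasoned that the step should therefore cost or release next to nothing in energy. The forecaster judged that the one difference, the carbon on which the imine nitrogen stands, should count for little. It expected a central transition state, with each hydrogen roughly midway between the atom it leaves and the atom it joins.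

How long should the breaking bonds be there? The forecaster pictured H1 as a hydride passed from carbon to carbon and H3 as a proton passed from nitrogen to nitrogen. It expected the stretched bond from carbon to H1 to be the longer of the two, and it expected the bond from N3 to H3 to be somewhat shorter.

How high should the barrier be? The forecaster argued that a hydride transfer between carbons without strong stabilisation of charge would be demanding. It thought that drawing the two ends of the chain into a compact cycle around the quaternary carbon would add to the cost.

Now the optimised geometry, starting with the carbon-bound hydrogen. The bond begins from a C1-H1 distance of 1.11 Å at the reactant end of the path, and the saddle point shows a C1-H1 distance of 1.30 Å at the transition state. For this bond, the forecast of 1.40 Å for C1-H1 came out 0.10 Å too long, which counts as a hit. On the side of the acceptor carbon the same structure has a C6-H1 distance of 1.53 Å.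

The nitrogen-bound hydrogen comes next. Its bond begins from an N3-H3 distance of 1.02 Å at the reactant end of the path, and at the saddle point the calculation finds an N3-H3 distance of 1.42 Å at the transition state. The forecast of 1.30 Å for N3-H3 came out 0.12 Å too short, which counts as a hit. The guess that N3-H3 would be the shorter of the two breaking bonds did not hold, however. Toward its new partner the hydrogen shows an N9-H3 distance of 1.17 Å.

How far has each bond changed? Here charges are IAO charges and bond orders are Wiberg bond orders in the IAO basis, at B3LYP-D3(BJ)/def2-SVP. Among the bonds to H1, C1-H1 stands at 39% of its change in bond order at the transition state, and C6-H1 stands at 38% of its change in bond order. Among the bonds to H3, N3-H3 stands at 65% of its change in bond order, and N9-H3 stands at 63% of its change in bond order. Over all of them, on average the four forming and breaking bonds stand at 51% of their change in bond order. On the position of the saddle point, the blind forecast that the transition state would be central holds: this is a central transition state.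

What remains is the energy. For it, what follows is electronic energy at ωB97M-V/def2-TZVP on geometries from B3LYP-D3(BJ)/def2-SVP in the gas phase wherever nothing else is named, with each barrier counted from the minimum at the reactant end of the path. Between the two ends the computed path has a reaction energy in electronic energy between the minima at the two ends of the path at ωB97M-V/def2-TZVP//B3LYP-D3(BJ)/def2-SVP in the gas phase that comes to 6.5 kcal/mol. At this level, and between these minima, the step is more uphill than the forecaster expected. The climb to the saddle point comes out as a 57.2 kcal/mol barrier in electronic energy above the minimum at the reactant end of the path at ωB97M-V/def2-TZVP//B3LYP-D3(BJ)/def2-SVP in the gas phase. Against that figure, the blind forecast of 33.0 kcal/mol for the barrier in electronic energy above the minimum at the reactant end of the path at ωB97M-V/def2-TZVP//B3LYP-D3(BJ)/def2-SVP in the gas phase came out 24.2 kcal/mol too low.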